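The forecaster thought at once of one molecule drawn twice with its labels moved. The step as drawn is `CO[C:9]([CH2:6][CH2:4][C:7](Cl)=[CH2:1])=[CH2:5]>>CO[C:9](=[CH2:6])[CH2:5][CH2:1][C:7](Cl)=[CH2:4]`. The step drawn here, read from left to right, is a Cope rearrangement. The molecules on the two sides of this step are the same, though atoms have changed places: the step is degenerate.

Read the left side along its chain. C9 carries the methoxy group and a double bond to C5. C9 is also joined to C6, C6 to C4, and C4 to C7. C7 carries the chlorine and a double bond to C1. On the right side C1-C5 forms and C4-C6 breaks. C7-C4 rises to a double bond and so does C6-C9, while C1-C7 and C9-C5 each drop to a single bond. The methoxy group and the chlorine therefore stand on the middle carbons of two three-carbon stretches, one of C5, C9 and C6 and the other of C1, C7 and C4.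

The forecaster pictured the transition state as a stretched six-membered ring with a radical-like centre on each of those two middle carbons. The forecaster reasoned that an alkoxy group and a chlorine would each stabilize such a centre. Both groups should then pull the transition state toward the tight end of the range, with C1-C5 and C4-C6 both short by comparison with the unsubstituted parent. The forecaster argued that the two groups act on equivalent positions of the six-carbon array. The forecaster concluded that the forming and breaking distances should be nearly equal and that the transition state should be central.

The path in question is the boat: the six reacting atoms lie roughly as in the boat form of cyclohexane, not as in its chair form. To the forecaster the boat looked like the dearer path, with the two three-carbon stretches eclipsed above one another and their ends forced into close contact. It expected a less favourable overlap of the two stretches than in the chair. The forecaster reasoned that the two groups would lower the whole energy surface. A boat barrier should therefore fall somewhat below that of an unsubstituted boat and still stand well above the chair.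

Start with the height of the climb. Energies are given in free energy (low modes after Grimme, 1 M) at ωB97M-V/def2-TZVP//B3LYP-D3(BJ)/def2-SVP in the gas phase and a barrier is counted from the reactant at its lowest located minimum, unless something else is named. For this step the calculation gives a barrier of 47.8 kcal/mol in free energy (low modes after Grimme, 1 M) above the reactant at its lowest located minimum at ωB97M-V/def2-TZVP//B3LYP-D3(BJ)/def2-SVP in the gas phase. The blind forecast of 37.0 kcal/mol for the barrier in free energy (low modes after Grimme, 1 M) above the reactant at its lowest located minimum at ωB97M-V/def2-TZVP//B3LYP-D3(BJ)/def2-SVP in the gas phase turned out 10.8 kcal/mol too low.

The two bonds that change partners come next. The reactant end of the path has C4-C6 measuring 1.55 Å at the reactant end of the path, and the transition state has C4-C6 measuring 2.09 Å at the transition state. The forecast of 2.02 Å for C4-C6 turned out 0.07 Å too short, which counts as a hit. On the forming side, the product end of the path has C1-C5 measuring 1.54 Å at the product end of the path, and the transition state has C1-C5 measuring 2.14 Å at the transition state. The forecast of 2.00 Å for C1-C5 turned out 0.14 Å too short, which counts as a hit. C4-C6 at the transition state, 2.09 Å, is shorter than C1-C5, 2.14 Å.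

The optimised structure of the transition state has a single imaginary frequency of 514i cm-1. Of the stretching of the two forming and breaking bonds in the imaginary mode, C1-C5 makes up 48%, and of the stretching of the two forming and breaking bonds in the imaginary mode, C4-C6 makes up 52%. The path has a single stage.

Lengths are one yardstick and bond orders another. The charges are IAO charges and the bond orders are of Wiberg's kind, in the IAO basis, at B3LYP-D3(BJ)/def2-SVP. The calculation places C1-C5 with a bond order of 0.45 at the transition state beside C4-C6 with a bond order of 0.49. On the chlorine side the transition state has C7-C4 with a bond order of 1.40 and C1-C7 with a bond order of 1.44. On the methoxy side the transition state has C6-C9 with a bond order of 1.35 and C9-C5 with a bond order of 1.39. C1-C5 has covered 45% of the way to its product bond order, and C4-C6 has covered 50% of the way to its product bond order. The two forming and breaking bonds have made 48% of their change in bond order on average. At the transition state, C4-C6 and C1-C5 are about equally far along. As for where the transition state sits on the path, the blind forecast that the transition state would be central holds: the saddle point is central.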